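If I swap the group on the aldehyde in this ring closure, does anything change at the reacting atoms?

How much of this step can one group reach when it sits off the reacting atoms? Let us start from the structures and work forward. The dimethylcarbamoyl member is `Cl/[CH:7]=[CH:5]/[CH:4]=[CH2:8].CN(C)C(=O)C[CH:2]=[O:9]>>CN(C)C(=O)C[C@H:2]1[C@H:7](Cl)[CH:5]=[CH:4][CH2:8][O:9]1`, and the 3,5-difluorophenyl member is `Cl/[CH:7]=[CH:5]/[CH:4]=[CH2:8].Fc1cc(F)cc(C[CH:2]=[O:9])c1>>Fc1cc(F)cc(C[C@H:2]2[C@H:7](Cl)[CH:5]=[CH:4][CH2:8][O:9]2)c1`. Both take the same diene, `Cl/[CH:7]=[CH:5]/[CH:4]=[CH2:8]`, with chlorine on C7. Its partner is an aldehyde with C2 as the carbonyl carbon and O9 as its oxygen: `CN(C)C(=O)CC=O` in one member and `O=CCc1cc(F)cc(F)c1` in the other.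

Now read across the arrow. Two bonds form, C7-C2 and C8-O9. In the same step, C2-O9 drops to a single bond, C7-C5 drops to a single bond, C4-C8 drops to a single bond, and C5-C4 rises to a double bond. The product carries a ring of six atoms with one oxygen in it.

Next, look at what was changed. The dimethylcarbamoyl group and the 3,5-difluorophenyl group are the one difference, and each sits on the methylene carbon bonded to C2. That methylene carbon stands between the group and C2. The group is therefore attached to no atom that gains or loses a bond, but to a neighbour of such an atom.

That leaves three questions. Does the barrier move when the group is exchanged? Do the new bonds look different at the transition state? Where does each member's step end?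

Take the barrier to begin with. Here the level is ωB97M-V/def2-TZVP//B3LYP-D3(BJ)/def2-SVP in the gas phase, energies are told in electronic energy and a barrier is measured from the separated molecules, save where something else is named. For this exchange of groups, the calculation finds that going from the dimethylcarbamoyl member to the 3,5-difluorophenyl member raises the barrier in electronic energy above the separated molecules at ωB97M-V/def2-TZVP//B3LYP-D3(BJ)/def2-SVP in the gas phase by 1.1 kcal/mol, from 22.5 kcal/mol to 23.6 kcal/mol.

Now turn to each member's transition state. Along the path, the transition state is central in both members. To compare the bonds, one convention is needed. The bond orders are of Wiberg's kind, in the IAO basis, at B3LYP-D3(BJ)/def2-SVP.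

The methylene carbon bearing the group is bonded to C2. The bond to ask about next is C7-C2, and then C8-O9. How long is each at the transition state, how far has each come, and how evenly do they change? In the optimised structures, the two members are about the same in the C7-C2 distance, the C8-O9 distance, the mean share of their change in bond order that the two forming bonds have made and the synchronicity, all at the transition state.

The end of the step remains, where each member arrives at its ring product. For the two products, the reaction energy in electronic energy between the separate, relaxed molecules of the two sides at ωB97M-V/def2-TZVP//B3LYP-D3(BJ)/def2-SVP in the gas phase for the 3,5-difluorophenyl member, -30.9 kcal/mol, is lower than that for the dimethylcarbamoyl member, -29.0 kcal/mol.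

A second pair of barriers completes the comparison, and the barrier in electronic energy above the separated molecules at B3LYP-D3(BJ)/def2-SVP in the gas phase for the dimethylcarbamoyl member, 15.5 kcal/mol, is lower than that for the 3,5-difluorophenyl member, 16.8 kcal/mol.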